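Which bonds have to be made and broken in `CC[n:5]1[n:1][c:9](-c2ccc(Br)cc2)[o:8][c:4]1=O>>CC[N-:5][N+:1]#[C:9]c1ccc(Br)cc1.O=[C:4]=[O:8]`? Two have to break, C9-O8 and N5-C4, and each pair of atoms bonded in the products is already bonded in the reactant. As drawn, from left to right, this step is a loss of carbon dioxide from a 1,3,4-oxadiazol-2(3H)-one to a nitrile imine.

What is the reactant? `CC[n:5]1[n:1][c:9](-c2ccc(Br)cc2)[o:8][c:4]1=O` is a five-membered ring, closed through N5, N1, C9, O8 and C4 in that order. N5 carries the ethyl group, and C9 carries a phenyl ring with a bromine para to the ring's point of attachment. C4 is a carbonyl carbon, with an oxygen outside the ring doubly bonded to it. N1 has no substituent, and its bond to C9 is the one double bond within the five-membered ring.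

What becomes of C4 and O8? Both end up in `O=[C:4]=[O:8]`, together with the carbonyl oxygen. C4-O8 rises to a double bond, and C4 then has two oxygen atoms as its only neighbours.

What remains of the ring? The remainder is `CC[N-:5][N+:1]#[C:9]c1ccc(Br)cc1`, an open chain in the order C9, N1, N5. C9-N1 is drawn double in the reactant and triple in this product. C9 has two neighbours here, N1 and a phenyl carbon, and N5 has two as well, N1 and the methylene carbon of the ethyl group. The reactant has no formal charges, whereas this product has a positive one on N1 and a negative one on N5.

The level is B3LYP-D3(BJ)/def2-SVP throughout, and the kind of energy is electronic; every barrier is taken from the reactant at its lowest located minimum; nothing was optimised in a solvent model: the gas-phase geometries are kept, and the energy in such a model is computed on them as they are. This step has a barrier of 50.8 kcal/mol in a conductor-like polarizable continuum model of acetonitrile and one of 51.6 kcal/mol in the SMD (solvation model based on density) continuum model of acetonitrile; the shift with the change of model is +0.8 kcal/mol. Taking the 111 counted steps of the class together, the median shift of the barrier is +0.5 kcal/mol; eight of ten lie between +0.2 kcal/mol and +0.8 kcal/mol; this step, itself counted, lies at the upper edge of that span. For a further step that belongs to this class, the class's rule gives that step's barrier in the SMD model of acetonitrile as the one in the conductor-like model of acetonitrile plus 0.5 kcal/mol, the margin being 0.3 kcal/mol, the farthest that the span runs from its median; such a margin leaves each model's own error aside; more than half of the median shift is margin here (0.3 kcal/mol of 0.5 kcal/mol): the direction carries to a further step, the size much less so. Worked through for this step, 50.8 kcal/mol plus 0.5 kcal/mol equals 51.3 kcal/mol; computed in the SMD model of acetonitrile, the barrier is 51.6 kcal/mol; the gap, 0.3 kcal/mol, lies inside the margin; had nothing been added, 0.8 kcal/mol would lie between the two.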